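In `[CH:1]#[C:5]C(C)(C)C(F)(F)F` the terminal alkyne carbon C1 carries one hydrogen, while C5 carries a carbon bearing two methyl groups and a trifluoromethyl group. In `C[B:6](Cl)[Cl:4]` the boron atom B6 carries a methyl group and two chlorine atoms, one of which is Cl4. The reaction as drawn is `CC(C)(C(F)(F)F)[C:5]#[CH:1].C[B:6](Cl)[Cl:4]>>CC(C)(C(F)(F)F)/[C:5](=[CH:1]/[Cl:4])[B:6](C)Cl`. Two new bonds appear in the product, C5-B6 and C1-Cl4, and B6-Cl4 breaks. C5-C1 is drawn triple on the left and double on the right, and B6 keeps its methyl group and its other chlorine atom. The step drawn here, read from left to right, is a haloboration of an alkyne, boron and the halogen adding to one side over four centres.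

The saddle point and the minima on both sides were optimised at B3LYP-D3(BJ)/def2-SVP in the gas phase; every other level is a single point on those geometries. How high is the barrier of this step, and how far does that number differ from level to level? The comparison concerns this one saddle point alone. The setting, unless another is named: electronic energy, B3LYP-D3(BJ)/def2-SVP, the gas phase, with a barrier measured from the separated molecules.

For this step the calculation finds a barrier of 14.7 kcal/mol at B3LYP-D3(BJ)/def2-SVP in the gas phase, in electronic energy, above the separated molecules. The single points begin with a barrier of 14.2 kcal/mol at B3LYP-D3(BJ)/6-31G(d)//B3LYP-D3(BJ)/def2-SVP in the gas phase, in electronic energy, above the separated molecules. Next comes a barrier of 19.5 kcal/mol at B3LYP-D3(BJ)/def2-TZVP//B3LYP-D3(BJ)/def2-SVP in the gas phase, in electronic energy, above the separated molecules. A further single point yields a barrier of 15.9 kcal/mol at PBE0-D3(BJ)/def2-TZVP//B3LYP-D3(BJ)/def2-SVP in the gas phase, in electronic energy, above the separated molecules. The remaining two levels yield a barrier of 16.6 kcal/mol at ωB97X-D/def2-SVP//B3LYP-D3(BJ)/def2-SVP in the gas phase, in electronic energy, above the separated molecules and a barrier of 19.2 kcal/mol at ωB97X-D/6-311+G(d,p)//B3LYP-D3(BJ)/def2-SVP in the gas phase, in electronic energy, above the separated molecules.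

Now the reaction energies, in the same sequence. The geometry's own level yields a reaction energy of -18.0 kcal/mol at B3LYP-D3(BJ)/def2-SVP in the gas phase, in electronic energy, between the separate, relaxed molecules of the two sides. The single points begin with a reaction energy of -19.5 kcal/mol at B3LYP-D3(BJ)/6-31G(d)//B3LYP-D3(BJ)/def2-SVP in the gas phase, in electronic energy, between the separate, relaxed molecules of the two sides. Next comes a reaction energy of -12.9 kcal/mol at B3LYP-D3(BJ)/def2-TZVP//B3LYP-D3(BJ)/def2-SVP in the gas phase, in electronic energy, between the separate, relaxed molecules of the two sides. A further single point yields a reaction energy of -17.2 kcal/mol at PBE0-D3(BJ)/def2-TZVP//B3LYP-D3(BJ)/def2-SVP in the gas phase, in electronic energy, between the separate, relaxed molecules of the two sides. The remaining two levels yield a reaction energy of -18.2 kcal/mol at ωB97X-D/def2-SVP//B3LYP-D3(BJ)/def2-SVP in the gas phase, in electronic energy, between the separate, relaxed molecules of the two sides and a reaction energy of -14.4 kcal/mol at ωB97X-D/6-311+G(d,p)//B3LYP-D3(BJ)/def2-SVP in the gas phase, in electronic energy, between the separate, relaxed molecules of the two sides.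

What separates each barrier from the one at the geometry's own level? For the first single point, with B3LYP-D3(BJ)/def2-SVP as the reference, B3LYP-D3(BJ)/6-31G(d)//B3LYP-D3(BJ)/def2-SVP moves the barrier, counted from the separated molecules, by no more than 0.5 kcal/mol, in electronic energy in the gas phase: the two values count as about the same. For the second, with B3LYP-D3(BJ)/def2-SVP as the reference, B3LYP-D3(BJ)/def2-TZVP//B3LYP-D3(BJ)/def2-SVP gives a barrier, counted from the separated molecules, that is 4.8 kcal/mol higher, in electronic energy in the gas phase. For the third, with B3LYP-D3(BJ)/def2-SVP as the reference, PBE0-D3(BJ)/def2-TZVP//B3LYP-D3(BJ)/def2-SVP gives a barrier, counted from the separated molecules, that is 1.2 kcal/mol higher, in electronic energy in the gas phase. For the fourth, with B3LYP-D3(BJ)/def2-SVP as the reference, ωB97X-D/def2-SVP//B3LYP-D3(BJ)/def2-SVP gives a barrier, counted from the separated molecules, that is 1.9 kcal/mol higher, in electronic energy in the gas phase. For the fifth, with B3LYP-D3(BJ)/def2-SVP as the reference, ωB97X-D/6-311+G(d,p)//B3LYP-D3(BJ)/def2-SVP gives a barrier, counted from the separated molecules, that is 4.5 kcal/mol higher, in electronic energy in the gas phase.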